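How high a barrier stands between two small molecules and the ring they close? Look at the step as drawn: `[CH:5]#[N+:9][O-:6].CC[C:8](C)=[S:2]>>CC[C@@:8]1(C)[O:6][N:9]=[CH:5][S:2]1`. The step drawn here, read from left to right, is a 1,3-dipolar cycloaddition of a nitrile oxide to a thiocarbonyl group. Partner A is `[CH:5]#[N+:9][O-:6]`, which bears C5, O6 and N9, and partner B is `CC[C:8](C)=[S:2]`, which bears S2 and C8.

What can you read off the drawing before any calculation? Two bonds form, C5-S2 and O6-C8, and the product ring has five atoms: C8, O6, N9, C5 and S2. S2-C8 drops to a single bond. C5-N9 is drawn triple in partner A and double in the product. What sits on the reacting atoms? C5 carries one hydrogen, and C8 carries a methyl and an ethyl group.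

That leaves you with open questions. Does all this happen in one stage? How far has each bond come at the saddle point? Which partner gives electrons, and what does the bending cost?

Take the path itself: the path runs in one stage. The saddle point shows 2.46 Å for C5-S2 and 2.36 Å for O6-C8 at the transition state. Compare the finished ring, with a C5-S2 distance of 1.76 Å at the product end of the path and an O6-C8 distance of 1.44 Å.

Distances alone leave you short of a measure for bonding. Here, by bond order is meant the Wiberg bond order in the IAO basis, by charge the IAO charge, at B3LYP-D3(BJ)/def2-SVP. The calculation finds a C5-S2 bond order of 0.28 at the transition state and an O6-C8 bond order of 0.20. On average the two forming bonds stand at 23% of their change in bond order. And the bonds present in the partners? The same structure has a C5-N9 bond order of 2.21, an S2-C8 bond order of 1.60 and an N9-O6 bond order of 1.42. Where does that place it between the two ends? The saddle point is early.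

Now, who gives electrons? At this structure you find a net charge of 0.00 e on partner A at the transition state and a net charge of 0.00 e on partner B at the transition state. For the orbitals, the gap from the HOMO of partner B to the LUMO of partner A at B3LYP-D3(BJ)/def2-SVP, 6.1 eV, is larger than the gap from the HOMO of partner A to the LUMO of partner B at B3LYP-D3(BJ)/def2-SVP, 5.6 eV.

Next come the energies: what follows is electronic energy with zero-point energy at ωB97X-D/def2-TZVP on geometries from B3LYP-D3(BJ)/def2-SVP in the gas phase wherever nothing else is named, with each barrier counted from the separated molecules. What does the bending cost? The electronic distortion energy of partner A at B3LYP-D3(BJ)/def2-SVP in the gas phase, 12.6 kcal/mol, is larger than that of partner B, 2.5 kcal/mol. Set against that cost, you have an electronic interaction energy of -13.4 kcal/mol between the two distorted partners at the transition state at B3LYP-D3(BJ)/def2-SVP in the gas phase.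

So how high is the barrier? The calculation gives a 9.1 kcal/mol barrier in electronic energy with zero-point energy above the separated molecules at ωB97X-D/def2-TZVP//B3LYP-D3(BJ)/def2-SVP in the gas phase. And where does the step end? The path closes with a reaction energy of -39.3 kcal/mol in electronic energy with zero-point energy between the separate, relaxed molecules of the two sides at ωB97X-D/def2-TZVP//B3LYP-D3(BJ)/def2-SVP in the gas phase.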